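The question is what happens along the path of `O=[C:5]1[CH2:1][C:6](c2cc(F)cc(F)c2)=[C:7](Cl)[CH2:4][O:2]1>>O=[C:5]=[O:2].Fc1cc(F)cc([C:6](=[CH2:1])[C:7](Cl)=[CH2:4])c1`, and how high its barrier stands.

C5 carries the carbonyl oxygen and is bonded to the ring oxygen O2 and to the methylene carbon C1. O2 is bonded on its other side to the methylene carbon C4. C1 is joined to C6, which bears the difluorophenyl group, and C4 is joined to C7, which bears the chlorine. C6 and C7 share the double bond of the ring. The ring of the drawn lactone has six members. Two bonds break, C1-C5 and C4-O2. C6-C7 drops to a single bond, while C1-C6, C7-C4 and O2-C5 each rise to a double bond. As drawn, from left to right, this step is a retro-hetero-Diels-Alder loss of carbon dioxide from a 3,6-dihydro-2-pyranone to a diene.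

The forecaster reasoned that the fragmentation would run through a single cyclic transition state with no intermediate. The forecaster judged that C4-O2 would be the weaker of the two breaking bonds. It reasoned that the chlorine on C7 and the difluorophenyl group on C6 would help that bond stretch, while C1-C5 would have no comparable assistance. C4-O2 should therefore change before C1-C5. The forecaster reasoned that the loss of a very stable small molecule and the new conjugated diene should keep the energy change small, so the transition state should lie central. The forecaster argued that the lactone should be strongly bonded and that the gain in conjugation should be only partly felt at the transition state. The aryl and chlorine substituents should lower the barrier somewhat.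

Now the path, from the reactant end onward. Charges are IAO charges and bond orders are Wiberg bond orders in the IAO basis. Barriers are counted from the minimum at the reactant end of the path; unless something else is named they are given in electronic energy, in the gas phase, at B3LYP-D3(BJ)/def2-SVP. The atoms to watch are C4 and O2, with C1 and C5: 3% into the stretch of the path in which the bonds change, the electronic energy at B3LYP-D3(BJ)/def2-SVP in the gas phase stands at 13.2 kcal/mol above the minimum at the reactant end of the path; C1-C5 is 1.52 Å long (bond order 0.94), C4-O2 is 1.60 Å long (0.85).

Where does the transition state lie? The transition state lies at 52% of the stretch of the path in which the bonds change. The blind forecast that the transition state would be central holds: the two breaking bonds have made 52% of their change in bond order at the transition state, on average: by that measure (under 40% early, over 60% late) it is central; where it lies on the way, in per cent of the stretch, is another measure.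

How high is it? The calculation gives a barrier of 46.1 kcal/mol in electronic energy above the minimum at the reactant end of the path at ωB97M-V/def2-TZVP//B3LYP-D3(BJ)/def2-SVP in the gas phase. Beside it stands a barrier of 39.8 kcal/mol in electronic energy above the minimum at the reactant end of the path at B3LYP-D3(BJ)/def2-SVP in the gas phase. The blind forecast of 32.0 kcal/mol for the barrier in electronic energy above the minimum at the reactant end of the path at B3LYP-D3(BJ)/def2-SVP in the gas phase came out 7.8 kcal/mol too low.

Do C4-O2 and C1-C5 change together or one after the other? The blind forecast that C4-O2 would change before C1-C5 along the path holds: along the path C4-O2 changes before C1-C5. C4-O2 is half changed at 40% of the stretch of the path in which the bonds change, and C1-C5 is half changed at 62% of that stretch. At the transition state, C1-C5 is less advanced than C4-O2. The blind forecast that the path would run in one stage holds: along the path the bonds change in one stage.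

Now look at C1-C5 and C4-O2 once more: 74% into the stretch of the path in which the bonds change, the electronic energy at B3LYP-D3(BJ)/def2-SVP in the gas phase stands at 32.8 kcal/mol above the minimum at the reactant end of the path; C1-C5 is 2.00 Å long (bond order 0.31), C4-O2 is 2.38 Å long (0.08). At 74% of that stretch the path is not yet at its end: the energy there lies 35.1 kcal/mol above the minimum at the product end of the path. The whole step has a reaction energy in electronic energy between the minima at the two ends of the path at B3LYP-D3(BJ)/def2-SVP in the gas phase that comes to -2.3 kcal/mol.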